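`Fc1ccc([C:6]#[N+:8][O-:4])cc1.Br[C:5]#[CH:9]>>Fc1ccc(-[c:6]2[n:8][o:4][cH:9][c:5]2Br)cc1`

`Fc1ccc([C:6]#[N+:8][O-:4])cc1.FC(F)(F)[C:5]#[CH:9]>>Fc1ccc(-[c:6]2[n:8][o:4][cH:9][c:5]2C(F)(F)F)cc1`

One class holds both reactions shown: taken from left to right as drawn, either one is a 1,3-dipolar cycloaddition of a nitrile oxide to an alkyne.

The single change between the two structures lies in the alkyne: the bromo member has a bromine atom on C5, and the trifluoromethyl member has a trifluoromethyl group on that atom. On the left-hand side of each reaction stand two molecules. One is the nitrile oxide, the same in both members: a para-fluorophenyl ring joined to C6, with C6 triple-bonded to N8 and N8 bonded to O4; N8 carries a positive formal charge and O4 a negative one. The other is the terminal alkyne, with a triple bond C5-C9 and a hydrogen on C9. On the right-hand side of each reaction stands one molecule, with a five-membered ring of C6, N8, O4, C9 and C5. Two bonds are new in it: C6-C5 forms between the nitrile oxide carbon and the substituted alkyne carbon, and O4-C9 forms between the oxygen and the alkyne carbon that bears the hydrogen. The triple bonds C6-N8 and C5-C9 are gone, each replaced by a bond of the ring, and the two formal charges are gone as well. The changed group sits directly on C5 on both sides, an atom whose bonds change: at one end of the alkyne on the left-hand side, and on the right-hand side on the ring carbon between C6 and C9.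

The structures of reactants and products were optimised once, at B3LYP-D3(BJ)/def2-SVP, and both levels use them; a reaction energy is, for both members, the difference between the separate, relaxed molecules of the two sides, left-hand side subtracted from right-hand side; lower means further towards the negative; at 1.0 kcal/mol or less apart, two reaction energies are too close to call; neither the kind of energy nor the medium changes: each number is an electronic reaction energy in the gas phase.

The bromo member's reaction energy at B3LYP-D3(BJ)/def2-SVP amounts to -82.7 kcal/mol, the trifluoromethyl member's to -86.0 kcal/mol; the difference comes to 3.3 kcal/mol, and the lower value belongs to the trifluoromethyl member.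

The bromo member has a reaction energy of -86.3 kcal/mol at ωB97M-V/def2-TZVP, the trifluoromethyl member one of -88.9 kcal/mol: a difference of 2.6 kcal/mol, and the trifluoromethyl member lies lower.

The trifluoromethyl member's reaction energy less the bromo member's equals the energy of an exchange on paper, in which the trifluoromethyl member's reaction runs forwards and the bromo member's backwards.

The step from B3LYP-D3(BJ)/def2-SVP to ωB97M-V/def2-TZVP changes the reaction energy of the bromo member by -3.6 kcal/mol and that of the trifluoromethyl member by -2.9 kcal/mol; the difference between the two changes by 0.7 kcal/mol, from -3.3 kcal/mol to -2.6 kcal/mol.

For this class the count runs over 245 pairs, which draw on 172 reactions: by size, reaction energies shift by 3.2 kcal/mol in the median and differences change by 0.5 kcal/mol; eight in ten differences change by no more than 1.1 kcal/mol; 156 pairs can be ranked at B3LYP-D3(BJ)/def2-SVP, and at ωB97M-V/def2-TZVP the ranking is unchanged in 135, reversed in none and lost, as too close, in 21; this pair was itself counted for the class.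

For a pair of the class that was not counted, the difference at ωB97M-V/def2-TZVP can be put equal to the one at B3LYP-D3(BJ)/def2-SVP, a rule that is off by 1.1 kcal/mol or less eight times out of ten; of the 156 ranked pairs the ranking survives in 135; for a single reaction energy the median shift is 3.2 kcal/mol: at least twice a difference's 0.5 kcal/mol; the accuracy of either level is not what these counts test.

Carried over unchanged, this pair's difference would be off by 0.7 kcal/mol, within the 1.1 kcal/mol allowed; at B3LYP-D3(BJ)/def2-SVP as at ωB97M-V/def2-TZVP, the lower reaction energy belongs to the trifluoromethyl member.

How often such an estimate holds was counted on some computed cases of the class; for further cases it may hold less often.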